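`C1CC12C[N:1]1[C@@H]2[CH2:4]1`

I start with the ring in which the bonds change. At the saddle point the reacting atoms N1, C4 and H4 form a ring of three. That is all the room the hydrogen has.

Let me read the reactant, `C1CC12C[N:1]1[C@@H]2[CH2:4]1`. N1 is bonded to C4. C4 carries H4. N1 has three carbon neighbours and no hydrogen. Now the product, `C1CC12C[NH+:1]1[C@@H]2[CH-:4]1`. N1 holds the former H4 and bears a formal positive charge. C4 has given up H4 and bears a formal negative charge. The carbon skeleton is drawn the same on both sides. The spiro cyclopropane is untouched.

So the bookkeeping is short. C4-H4 breaks. N1-H4 forms. Two bonds change, and H4 moves from one atom to its direct neighbour. I commit to that: a hydrogen shift between two bonded atoms, from a neutral molecule to one with separated formal charges.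

Now the questions. How high is the climb to that three-membered ring? How much energy separates the two ends? And how much does the number move when the level changes while the structures are kept?

I need a convention before any energy. Here energies are given in electronic energy at B3LYP-D3(BJ)/def2-SVP in the gas phase, unless something else is named, and a barrier is counted from the minimum at the reactant end of the path.

I take the geometry's own level as my reference. For the climb, the calculation gives a barrier of 65.6 kcal/mol in electronic energy above the minimum at the reactant end of the path at B3LYP-D3(BJ)/def2-SVP in the gas phase. For the two ends, it gives a reaction energy of 48.2 kcal/mol in electronic energy between the minima at the two ends of the path at B3LYP-D3(BJ)/def2-SVP in the gas phase.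

Next I keep the same functional and basis set and leave off the dispersion term. The calculation then gives a barrier of 66.1 kcal/mol in electronic energy above the minimum at the reactant end of the path at B3LYP/def2-SVP//B3LYP-D3(BJ)/def2-SVP in the gas phase. As for the shift, going from B3LYP-D3(BJ)/def2-SVP to B3LYP/def2-SVP//B3LYP-D3(BJ)/def2-SVP, in electronic energy in the gas phase, moves the barrier, counted from the minimum at the reactant end of the path, by 0.5 kcal/mol, which counts as about the same. Between the ends it gives a reaction energy of 48.7 kcal/mol in electronic energy between the minima at the two ends of the path at B3LYP/def2-SVP//B3LYP-D3(BJ)/def2-SVP in the gas phase.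

Now another functional, with another basis set. The calculation gives a barrier of 67.1 kcal/mol in electronic energy above the minimum at the reactant end of the path at M06-2X/def2-TZVP//B3LYP-D3(BJ)/def2-SVP in the gas phase. Against my reference, going from B3LYP-D3(BJ)/def2-SVP to M06-2X/def2-TZVP//B3LYP-D3(BJ)/def2-SVP, in electronic energy in the gas phase, raises the barrier, counted from the minimum at the reactant end of the path, by 1.5 kcal/mol. For the ends I find a reaction energy of 48.1 kcal/mol in electronic energy between the minima at the two ends of the path at M06-2X/def2-TZVP//B3LYP-D3(BJ)/def2-SVP in the gas phase.

One functional remains, with that same basis set. I take the reaction energy before the barrier this time, and the calculation gives a reaction energy of 47.8 kcal/mol in electronic energy between the minima at the two ends of the path at ωB97M-V/def2-TZVP//B3LYP-D3(BJ)/def2-SVP in the gas phase. For the climb it gives a barrier of 65.3 kcal/mol in electronic energy above the minimum at the reactant end of the path at ωB97M-V/def2-TZVP//B3LYP-D3(BJ)/def2-SVP in the gas phase. What is the shift against the reference? Here going from B3LYP-D3(BJ)/def2-SVP to ωB97M-V/def2-TZVP//B3LYP-D3(BJ)/def2-SVP, in electronic energy in the gas phase, moves the barrier, counted from the minimum at the reactant end of the path, by 0.3 kcal/mol, which counts as about the same.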